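`[H]/[N:4]=[CH:1]/CO.C[CH:7](C)[CH2:5][NH2:6]`

Which of C7-C1, H6-N4, C7-C5 and N6-H6 have to be made, and which broken, in `[H]/[N:4]=[CH:1]/CO.C[CH:7](C)[CH2:5][NH2:6]>>C[CH:7](C)[CH:1](CO)[NH2:4].[NH:6]=[CH2:5]`?

The steps of its class are taken from two public data sets and computed anew: those in which the same pattern of bonds between the same elements forms, breaks and changes in order.

What are the two molecules on the left? One is an imine: N4 carries a hydrogen and a double bond to C1, and C1 carries a hydrogen and a hydroxymethyl group. The other is isobutylamine: its nitrogen, N6, carries H6, another hydrogen and C5; C5 carries two hydrogens and C7; C7 carries a hydrogen and two methyl groups.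

Which bonds are made? Two bonds form. C7-C1 joins the branching carbon of the amine to the imine carbon, and H6-N4 puts the hydrogen of the amine nitrogen on the imine nitrogen.

Which bonds are broken? Two bonds break. C7-C5 is lost between the branching carbon and the carbon that carries the amine nitrogen, and N6-H6 is lost at the amine nitrogen.

Which bonds keep their two atoms and change in order? C5-N6 rises to a double bond, and C1-N4 drops to a single bond. No bond at the hydroxymethyl group or at the methyl groups changes.

What do the reacting atoms make at the saddle point? C7, C1, N4, H6, N6 and C5 form a ring of six atoms.

What is new on the right? In the amino alcohol `C[CH:7](C)[CH:1]([NH2:4])CO`, C1 now bears an isopropyl group through C7, and N4 is an amino nitrogen bearing the former H6. The other product, `[CH2:5]=[NH:6]`, is methanimine, with C5 and N6 joined by a double bond.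

Gas phase, electronic energies, barriers from the separated molecules; the geometries come from B3LYP-D3(BJ)/def2-SVP.

This step's barrier reads 78.0 kcal/mol at M06-2X/def2-TZVP and 80.1 kcal/mol at ωB97M-V/def2-TZVP, a move by +2.1 kcal/mol.

Among the 88 steps of its class computed alike the median move is +1.9 kcal/mol; between +0.4 kcal/mol and +2.6 kcal/mol lie eight of ten: this step lies inside that span.

Add the class's median to a barrier at M06-2X/def2-TZVP: in eight of ten or more of these steps the sum lay within 1.5 kcal/mol of the barrier at ωB97M-V/def2-TZVP; on a next step of the class allow for as much.

This step's own sum, 79.9 kcal/mol, misses its barrier at ωB97M-V/def2-TZVP by 0.2 kcal/mol: within the allowance; without the median added the miss is 2.1 kcal/mol; this step is itself among the 88 steps counted.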